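A: Start with the drawing: `c1cncc([C@H:7]2[N:5]=[CH:9][CH2:4]2)c1>>c1cncc(/[CH:7]=[N:5]/[CH:9]=[CH2:4])c1`. C7 carries the pyridine ring and one hydrogen, C4 is a methylene carbon, C9 carries one hydrogen, and N5 stands between C7 and C9 in a four-membered ring.

B: Which bonds have to change?

A: C4-C7 breaks. C4-C9 rises to a double bond, N5-C7 rises to a double bond, and C9-N5 drops to a single bond. The pyridine ring stays on C7.

A: The step drawn here, read from left to right, is a four-electron ring opening of a 1-azetine.

B: Where do the geometries come from?

A: The saddle point and the minima on both sides were optimised at B3LYP-D3(BJ)/def2-SVP. Every other level here is a single point on those geometries.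

B: Two questions, then. How high is the barrier, and how far does that number differ from level to level?

A: Energies are given in electronic energy at B3LYP-D3(BJ)/def2-SVP in the gas phase, unless something else is named, and a barrier is counted from the reactant at its lowest located minimum. On the geometry's own level, the calculation gives a barrier of 26.2 kcal/mol in electronic energy above the reactant at its lowest located minimum at B3LYP-D3(BJ)/def2-SVP in the gas phase. Beside it stands a reaction energy of -15.6 kcal/mol in electronic energy between the separate, relaxed molecules of the two sides at B3LYP-D3(BJ)/def2-SVP in the gas phase.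

B: Keep the basis set and change the method. What comes out?

A: That single point yields a barrier of 25.9 kcal/mol in electronic energy above the reactant at its lowest located minimum at B3LYP/def2-SVP//B3LYP-D3(BJ)/def2-SVP in the gas phase. Its companion is a reaction energy of -16.8 kcal/mol in electronic energy between the separate, relaxed molecules of the two sides at B3LYP/def2-SVP//B3LYP-D3(BJ)/def2-SVP in the gas phase. Going from B3LYP-D3(BJ)/def2-SVP to B3LYP/def2-SVP//B3LYP-D3(BJ)/def2-SVP, in electronic energy in the gas phase, moves the barrier, counted from the reactant at its lowest located minimum, by 0.2 kcal/mol, which counts as about the same.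

B: Now keep the method and change the basis set. Which one comes next?

A: The first of these single points has a barrier of 26.7 kcal/mol in electronic energy above the reactant at its lowest located minimum at B3LYP-D3(BJ)/6-31G(d)//B3LYP-D3(BJ)/def2-SVP in the gas phase. With it goes a reaction energy of -14.0 kcal/mol in electronic energy between the separate, relaxed molecules of the two sides at B3LYP-D3(BJ)/6-31G(d)//B3LYP-D3(BJ)/def2-SVP in the gas phase. Going from B3LYP-D3(BJ)/def2-SVP to B3LYP-D3(BJ)/6-31G(d)//B3LYP-D3(BJ)/def2-SVP, in electronic energy in the gas phase, moves the barrier, counted from the reactant at its lowest located minimum, by 0.5 kcal/mol, which counts as about the same.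

B: And the other basis set?

A: Here the step has a barrier of 24.7 kcal/mol in electronic energy above the reactant at its lowest located minimum at B3LYP-D3(BJ)/def2-TZVP//B3LYP-D3(BJ)/def2-SVP in the gas phase. The two sides are separated by a reaction energy of -16.7 kcal/mol in electronic energy between the separate, relaxed molecules of the two sides at B3LYP-D3(BJ)/def2-TZVP//B3LYP-D3(BJ)/def2-SVP in the gas phase. Going from B3LYP-D3(BJ)/def2-SVP to B3LYP-D3(BJ)/def2-TZVP//B3LYP-D3(BJ)/def2-SVP, in electronic energy in the gas phase, lowers the barrier, counted from the reactant at its lowest located minimum, by 1.5 kcal/mol.

B: That leaves a different method, with two basis sets. What does the pair give?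

A: One single point yields a barrier of 29.4 kcal/mol in electronic energy above the reactant at its lowest located minimum at M06-2X/6-311+G(d,p)//B3LYP-D3(BJ)/def2-SVP in the gas phase. Its companion is a reaction energy of -10.4 kcal/mol in electronic energy between the separate, relaxed molecules of the two sides at M06-2X/6-311+G(d,p)//B3LYP-D3(BJ)/def2-SVP in the gas phase. Going from B3LYP-D3(BJ)/def2-SVP to M06-2X/6-311+G(d,p)//B3LYP-D3(BJ)/def2-SVP, in electronic energy in the gas phase, raises the barrier, counted from the reactant at its lowest located minimum, by 3.3 kcal/mol.

B: And the last one?

A: The last single point has a barrier of 29.2 kcal/mol in electronic energy above the reactant at its lowest located minimum at M06-2X/def2-TZVP//B3LYP-D3(BJ)/def2-SVP in the gas phase. With it goes a reaction energy of -11.5 kcal/mol in electronic energy between the separate, relaxed molecules of the two sides at M06-2X/def2-TZVP//B3LYP-D3(BJ)/def2-SVP in the gas phase. Going from B3LYP-D3(BJ)/def2-SVP to M06-2X/def2-TZVP//B3LYP-D3(BJ)/def2-SVP, in electronic energy in the gas phase, raises the barrier, counted from the reactant at its lowest located minimum, by 3.1 kcal/mol.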